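At the reactant end of the path, before any bond has started to change, the molecule is a tetrazole with a difluorophenyl group on carbon and a phenyl group on nitrogen, `Fc1cc(F)cc(-[c:3]2[n:7][n:9][n:2](-c3ccccc3)[n:1]2)c1`. Its central ring has five atoms: going round, C3, N7, N9, N2 and N1, with N1 bonded back to C3. The reaction is `Fc1cc(F)cc(-[c:3]2[n:7][n:9][n:2](-c3ccccc3)[n:1]2)c1>>Fc1cc(F)cc([C:3]#[N+:1][N-:2]c2ccccc2)c1.[N:7]#[N:9]`. As drawn, from left to right, this step is a loss of dinitrogen from a 2,5-disubstituted tetrazole to a nitrile imine.

Two species stand on the right: the open-chain nitrile imine `Fc1cc(F)cc([C:3]#[N+:1][N-:2]c2ccccc2)c1` and dinitrogen `[N:7]#[N:9]`. Read across the arrow, the labels divide the ring into a two-atom unit, N7 and N9, and a three-atom unit, C3, N1 and N2. Two bonds break, C3-N7 and N2-N9, and they stand on opposite sides of the two-atom unit: N7 is bonded to C3, and N9 is bonded to N2. No new bond forms between atoms that are apart in the reactant. The other changes lie in bonds present on both sides. N9-N7 is a ring bond in the tetrazole and the triple bond of dinitrogen on the right. C3-N1 is a ring bond in the tetrazole and is drawn as a triple bond in the nitrile imine. The atoms C3, N1 and N2 stay connected as a chain. Formal charges appear on the right, plus on N1 and minus on N2, whereas the tetrazole and dinitrogen are drawn with none.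

C3 bears the difluorophenyl group, whose two fluorine atoms stand meta to the carbon attached to C3. N2 bears an unsubstituted phenyl group. Both groups keep their places across the arrow, one at each end of the chain in the nitrile imine. N1, in the middle of that chain, carries no substituent, and neither do N7 and N9, the two atoms of the dinitrogen. The two breaking bonds therefore differ at one end: C3-N7 joins the aryl-bearing carbon to an unsubstituted nitrogen, and N2-N9 joins the phenyl-bearing nitrogen to an unsubstituted nitrogen.

At B3LYP-D3(BJ)/def2-SVP in the gas phase: electronic energies, counted from the minimum at the reactant end of the path; a bond's progress is the share made of its change in Wiberg bond order between the path's two ends. This step's barrier is 39.2 kcal/mol and its reaction energy +19.2 kcal/mol. At the saddle point C3-N7 measures 1.80 Å (bond order 0.51) and N2-N9 measures 2.24 Å (bond order 0.27). At the saddle point the two breaking bonds have come 70% of their way on the mean; its class, 74 steps computed alike, has a median of 68%, with eight of ten from 67% to 71%: this step lies at the upper edge of that span. These steps split at their median reaction energy, +20.4 kcal/mol: the less uphill half has its saddle points at a median of 68%, the other half at 69%: in this class the two halves do not part clearly; this step is of the less uphill half. Three classes computed alike, in the order of their median reaction energies, each with that median and with the median of how far the bonds have come at its saddle points: 149 steps of the kind a 1,3-dipolar cycloaddition of a nitrile imine to an alkyne: -107.9 kcal/mol, 15%; 45 steps of the kind a 1,3-dipolar cycloaddition of an azimine to an alkene: -26.9 kcal/mol, 39%; this step's own class, 74 steps: +20.4 kcal/mol, 68%.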